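Look at the two molecules before anything else. The azide `C=CC[N:1]=[N+:6]=[N-:7]` carries an allyl group on N1, while N7 at the other end of the three-nitrogen chain bears nothing but its formal negative charge, with the formally positive N6 between them. The alkyne `C[C:8]#[C:2]Br` has a bromine on C2 and a methyl group on C8. What has to happen to reach `C=CC[n:1]1[n:6][n:7][c:8](C)[c:2]1Br`? Two new bonds: N1-C2 forms and N7-C8 forms, so the nitrogen with the allyl group ends up next to the carbon with the bromine, and the bare nitrogen next to the carbon with the methyl group. The triple bond C2-C8 is drawn as part of the new ring in the product, and the allyl double bond takes no part.

How are the reacting atoms arranged at the saddle point? N1, N6, N7, C8 and C2 form a ring of five atoms there. That saddle point and the minima on both sides of it were optimised at B3LYP-D3(BJ)/def2-SVP in the gas phase; each further level you will meet is a single point on those structures.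

Now you can ask the questions that a drawing leaves open. How high is the barrier, and how does its value depend on the level you name with it? A convention comes before any value: energies are given in electronic energy at B3LYP-D3(BJ)/def2-SVP in the gas phase, unless something else is named, and a barrier is counted from the separated molecules. For the geometry's own level, the calculation finds a barrier in electronic energy above the separated molecules at B3LYP-D3(BJ)/def2-SVP in the gas phase that comes to 14.3 kcal/mol. What lies on the product side? There you have a -76.8 kcal/mol reaction energy in electronic energy between the separate, relaxed molecules of the two sides at B3LYP-D3(BJ)/def2-SVP in the gas phase.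

Keep the name of the method and exchange the basis set. This single point yields a barrier in electronic energy above the separated molecules at B3LYP-D3(BJ)/def2-TZVP//B3LYP-D3(BJ)/def2-SVP in the gas phase that comes to 18.3 kcal/mol. Set beside the starting value, in electronic energy in the gas phase, the change from B3LYP-D3(BJ)/def2-SVP to B3LYP-D3(BJ)/def2-TZVP//B3LYP-D3(BJ)/def2-SVP raises the barrier, counted from the separated molecules, by 4.0 kcal/mol. The product side comes out as a -69.4 kcal/mol reaction energy in electronic energy between the separate, relaxed molecules of the two sides at B3LYP-D3(BJ)/def2-TZVP//B3LYP-D3(BJ)/def2-SVP in the gas phase.

Then take the remaining level, which differs in both parts of its name. Here you read a barrier in electronic energy above the separated molecules at M06-2X/6-31G(d)//B3LYP-D3(BJ)/def2-SVP in the gas phase that comes to 18.2 kcal/mol, along with a -81.6 kcal/mol reaction energy in electronic energy between the separate, relaxed molecules of the two sides at M06-2X/6-31G(d)//B3LYP-D3(BJ)/def2-SVP in the gas phase. And the shift against the geometry's own level? As computed, in electronic energy in the gas phase, the change from B3LYP-D3(BJ)/def2-SVP to M06-2X/6-31G(d)//B3LYP-D3(BJ)/def2-SVP raises the barrier, counted from the separated molecules, by 3.9 kcal/mol.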